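`Cl/[CH:5]=[CH:4]/[CH:3]=[CH2:7].O=C1N(C2CC2)C(=O)[CH:9]=[CH:1]1`

I start with the ring in which the bonds change. Six atoms: C7, C3, C4 and C5 from the chlorodiene `[CH2:7]=[CH:3]/[CH:4]=[CH:5]/Cl`, C9 and C1 from the imide `O=C1[CH:1]=[CH:9]C(=O)N1C1CC1`. I trace it round. C7-C1 forms. C5-C9 forms. That closes the ring. Inside the chain, C7-C3 drops to a single bond and C4-C5 drops to a single bond, while C3-C4 rises to a double bond. In the imide, C1-C9 drops to a single bond. The chlorine stays on C5. The cyclopropyl group stays on nitrogen. The product is `O=C1[C@H]2[C@H](Cl)C=CC[C@H]2C(=O)N1C1CC1`, and the approach at the saddle point is exo.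

Good. One saddle point. Now, how high is it? And high above what? I have two partners, and they can be taken apart or as a complex. I fix my convention before any energy: what follows is electronic energy at ωB97M-V/def2-TZVP on geometries from B3LYP-D3(BJ)/def2-SVP in the gas phase wherever nothing else is named, with each barrier counted from the separated molecules.

With the zero at the two molecules taken apart, the calculation gives a barrier in electronic energy above the separated molecules at ωB97M-V/def2-TZVP//B3LYP-D3(BJ)/def2-SVP in the gas phase that comes to 16.0 kcal/mol. That is my reference figure.

Next question: what does the same saddle point cost from the other starting point? From the complex I get a barrier in electronic energy above the complex of the two partners at ωB97M-V/def2-TZVP//B3LYP-D3(BJ)/def2-SVP in the gas phase that comes to 19.0 kcal/mol. Same geometry, another zero, another number.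

How far apart do the two zeros lie at the level of the geometry itself? There, counted from the complex of the two partners the barrier in electronic energy at B3LYP-D3(BJ)/def2-SVP in the gas phase is 5.0 kcal/mol higher than counted from the separated molecules. Keep basis-set superposition in mind: with a double-zeta basis, partners that sit close use each other's basis functions, so the complex and the saddle point both come out a few kcal/mol too low relative to the separated molecules.

Now I keep the zero and the geometries, and change only the level. Side by side, the barrier in electronic energy above the separated molecules in the gas phase, always with the saddle point and the minima on both sides as optimised at B3LYP-D3(BJ)/def2-SVP, comes to 8.8 kcal/mol at B3LYP-D3(BJ)/def2-SVP, 8.9 kcal/mol at B3LYP-D3(BJ)/6-31G(d), 12.1 kcal/mol at M06-2X/6-31G(d), 15.6 kcal/mol at ωB97X-D/6-311+G(d,p) and 16.0 kcal/mol at ωB97M-V/def2-TZVP.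

I go through the shifts one at a time. To begin, set against B3LYP-D3(BJ)/def2-SVP, B3LYP-D3(BJ)/6-31G(d)//B3LYP-D3(BJ)/def2-SVP moves the barrier, counted from the separated molecules, by 0.1 kcal/mol, which counts as about the same, both in electronic energy in the gas phase. Then, set against B3LYP-D3(BJ)/def2-SVP, M06-2X/6-31G(d)//B3LYP-D3(BJ)/def2-SVP raises the barrier, counted from the separated molecules, by 3.3 kcal/mol, both in electronic energy in the gas phase. And to finish, set against B3LYP-D3(BJ)/def2-SVP, ωB97X-D/6-311+G(d,p)//B3LYP-D3(BJ)/def2-SVP raises the barrier, counted from the separated molecules, by 6.9 kcal/mol, both in electronic energy in the gas phase.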